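How high is the barrier in this step? We reach that number last, after reading the drawing. Here a ruthenium hydride meets a cyclohexanone bearing a morpholine sulfonyl group, and they give the cyclohexanol and a ruthenium amide: `O=S(=O)([C@H]1CCCC[C:6]1=[O:2])N1CCOCC1.[RuH:5]<-1<-2<-3<-4<-5<-6([N](CC[NH2:1]1)S(C)(=O)=O)<-[c]1(C)[cH]6[c]5([cH]2[c]3([cH]14)C)C>>O=S(=O)([C@H]1CCCC[C@H:6]1[OH:2])N1CCOCC1.[Ru:5]<-1<-2<-3<-4<-56(<-[c]7([cH]1[c]5([cH]4[c]3(C)[cH]27)C)C)[NH:1]CC[N]6S(C)(=O)=O`

Behind the geometries and energies stands OrbMol v2 (a neural network potential). In the ketone, C6 is the carbonyl carbon and O2 its oxygen, and the ring carbon beside C6 carries the sulfonyl group. What happens here is a transfer of two hydrogens, one from ruthenium and one from nitrogen, to a carbonyl group. At the start Ru5 carries mesitylene and a mesylated ethylenediamine. The two nitrogens of the diamine share a chelate ring with Ru5, H5 sits on Ru5, and H1 sits on N1. As the drawing has it, C6-H5 and O2-H1 form while Ru5-H5 and N1-H1 break. The drawing gives the alcohol a defined configuration at C6 and at the sulfonyl-bearing carbon.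

The drawing leaves some questions open. Do the ketone and the complex stay apart or together? The two drawn molecules lie together as a single complex at the start and at the end. Does the path halt anywhere between ketone and alcohol? The path runs through to the alcohol, and it is less sure that no ion pair, with the hydride alone moved, lies on the way behind a saddle point of its own.

What is the shape before the step and after the step? No bond lengths are given for the start and the end, as too few were checked. For the middle we have a fuller picture. At the transition state the hydride lies nearer to carbon than to the metal but still bridges both, and the proton is on the move. C6-H5 is 1.20 Å in the transition structure, and Ru5-H5 is 1.98 Å at the saddle. O2-H1 is 1.44 Å at the transition state, and N1-H1 reads 1.12 Å at the transition state. At the saddle point O2-C6 measures 1.32 Å, and at the saddle point Ru5-N1 reads 2.09 Å. The angle Ru5-H5-C6 measures 147° at the saddle point, and the angle N1-H1-O2 measures 165° at the saddle.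

OrbMol v2 was fitted to ωB97M-V/def2-TZVPD; a small network taught at this level on similar steps corrected its electronic energies. Now we can return to your question. Barriers are counted from the starting minimum, as gas-phase electronic energy. The step passes over a saddle point 14.0 kcal/mol above the start. The barrier counts from one arrangement and conformer of the partners, and a lower one is not ruled out. The end minus the start is 0.9 kcal/mol, too little to call one the lower. Zero-point energy is missing from the electronic energies, and a hydrogen moves in this step. Just this one step of the cycle was computed.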